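The question: which bonds at sulfur and silicon change in this step, and what does the calculation give for it?

On the left of `CC(C)(c1ccccc1Cl)[S@H+:1][SiH2-:5]>>CC(C)(c1ccccc1Cl)[S:1][SiH3:5]`, S1 is bonded to three atoms: H1, Si5 and a carbon that also bears two methyl groups and a chlorophenyl ring, the chlorine standing on the ring carbon next to the point of attachment. As drawn, from left to right, this step is a shift of a hydrogen from sulfur to silicon in the Lewis adduct of a silylene with a single thiol molecule, the second half of the insertion into the S-H bond, computed in the gas phase.

The reactant has two formal charges of opposite sign, a positive one on S1 and a negative one on Si5, and is neutral as a whole. Besides S1, Si5 is bonded to two hydrogens in this molecule. S1, with its three different substituents, is drawn with a defined configuration. The product has no formal charge on any atom. There S1 is bonded to two atoms, the carbon and Si5, and Si5 to S1 and three hydrogens, one of which is H1. The Si5-H1 bond is new on the product side, and the S1-H1 bond is gone: H1 passes from S1 to Si5.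

By reaction energy is meant the difference between the reactant and the product, each at its lowest located minimum; the comparison is of electronic energies in the gas phase; both levels are run on one set of geometries, from B3LYP-D3(BJ)/def2-SVP. For this step the calculation gives a reaction energy of -41.2 kcal/mol at B3LYP-D3(BJ)/def2-SVP and of -43.6 kcal/mol at ωB97M-V/def2-TZVP; the shift is -2.4 kcal/mol. Among the 141 steps counted for this class, the same change of level shifts the reaction energy by -1.7 kcal/mol in the median, by -2.5 kcal/mol to -0.9 kcal/mol in eight of ten; this step, one of those counted, lies inside that span. Given a further step of the class, take 1.7 kcal/mol off the value at B3LYP-D3(BJ)/def2-SVP, and the result estimates that step's reaction energy at ωB97M-V/def2-TZVP; 0.8 kcal/mol is the margin, that span's farthest reach from its median; the margin tells how well the one level can stand in for the other in this class, not how accurate either is. On this step: -41.2 kcal/mol less 1.7 kcal/mol gives -42.9 kcal/mol, against -43.6 kcal/mol at ωB97M-V/def2-TZVP, a gap of 0.7 kcal/mol, inside the margin; if the 1.7 kcal/mol is left out, the gap comes to 2.4 kcal/mol.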